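Looking at `CCCN` next to `O=C(O)O`, the forecaster thought of a group transfer around a ring of reacting atoms. The full step is `O[C:6](O)=[O:8].C[CH2:3][CH2:7][NH2:5]>>[NH:5]=[CH2:7].C[CH2:3][C:6](O)(O)[OH:8]`. Read off the drawing: H5 sits on N5 in the amine and on O8 in the product, so N5-H5 breaks and H5-O8 forms. C3 is bonded to C7 in the reactant and to C6 in the product, so C7-C3 breaks and C3-C6 forms. C7-N5 rises to a double bond and C6-O8 drops to a single bond. The products are `C=N` and `CCC(O)(O)O`.

Now the reasoning toward the barrier. The forecaster reasoned that C6 would be a weak electrophile because it carries two hydroxyl groups. It reasoned that C3 is an unactivated saturated carbon that would have to be handed over with no pi help on its own side. Cutting such a carbon-carbon single bond should be costly, and the forecaster expected the barrier to reflect that. The lone pair on N5 was expected to push toward C7 and help somewhat. Contact between the two partners was expected to take a little off as well.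

On geometry, the forecaster pictured the migrating carbon standing away from both of its partners, so C7-C3 should be strongly stretched. The forecaster thought the proton would move more easily than the carbon. It reasoned that O8 would pick up negative charge while N5 would become iminium-like, so H5 should be largely handed over to O8. From the unfavourable energy balance it assumed, the stretched breaking bond and the advanced proton, the forecaster concluded that the transition state would be late.

The saddle point and the energies are the RGD1 data set's: electronic energies at B3LYP-D3/TZVP in the gas phase, each side as the set optimised it, each molecule on its own. The set assigned the saddle point to this reaction with a trained classifier and reports no path followed from it at a DFT level. Bond orders (Wiberg, IAO basis) and IAO charges are ours, at B3LYP-D3(BJ)/def2-SVP on the set's geometries.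

The reacting atoms form a ring of six atoms at the saddle point. I take the carbon side of that ring before the hydrogen side. The optimised structure has C7-C3 measuring 2.45 Å at the transition state. For this bond, the forecast of 2.10 Å for C7-C3 came out 0.35 Å too short. Its new partner shows up as C3-C6 measuring 2.10 Å. In bond-order terms there is C7-C3 with a bond order of 0.29 and C3-C6 with a bond order of 0.45.

Then the hydrogen. The geometry shows H5-O8 measuring 1.64 Å. The forecast of 1.15 Å for H5-O8 came out 0.49 Å too short. On the nitrogen side I note N5-H5 measuring 1.05 Å. The two bonds that only change order come out as C7-N5 with a bond order of 1.56 and C6-O8 with a bond order of 1.46.

How far has each bond come? For the carbon pair: C7-C3 has made 70% of its change in bond order, and C3-C6 has made 47% of its change in bond order. For the hydrogen pair: N5-H5 has made 20% of its change in bond order, and H5-O8 has made 16% of its change in bond order. The guess that the proton would move more easily than the carbon does not hold: at the transition state the proton lags behind. Worth keeping for later: C7-C3 is further along than C3-C6 at the transition state, and C3-C6 is further along than H5-O8 at the transition state. As one figure, on average the four forming and breaking bonds stand at 38% of their change in bond order at the transition state. As to where the saddle point stands, the blind forecast that the transition state would be late does not hold: the transition state is early.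

Energies to finish. Between the two sides the calculation has a reaction energy that comes to 15.5 kcal/mol. The way back shows a reverse barrier above the separate products that comes to 47.8 kcal/mol. In the forward direction the computed result is a barrier above the separate reactants that comes to 63.3 kcal/mol. Against that figure, the blind forecast of 70.0 kcal/mol for the barrier came out 6.7 kcal/mol too high. A second calculation, at the more reliable ωB97M-V/def2-TZVP//B3LYP-D3(BJ)/def2-SVP and with each molecule at its lowest located minimum, gives this step a forward barrier of 82.6 kcal/mol and a reaction energy of +27.5 kcal/mol.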